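What barrier and reaction energy does each level of theory give for the step `CC(=O)N[c:4]1o[cH:2][cH:9][cH:3]1.FC[CH:5]=[O:8]>>CC(=O)N[C@@:4]12O[C@@H:2]([CH:9]=[CH:3]1)[C@@H:5](CF)[O:8]2`, with the structures optimised at one level only?

Two bonds have to form, C2-C5 and C4-O8, and no bond breaks as drawn. The five-membered ring carries the acetylamino group on C4, and C5 of the aldehyde carries the fluoromethyl group. On the way to the product, C9-C3 rises to a double bond, and C2-C9, C3-C4 and C5-O8 each drop to a single bond. As drawn, from left to right, this step is a hetero-Diels-Alder reaction of a diene with a heterodienophile.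

At the saddle point the reacting atoms form a ring of six atoms, and the transition state is endo. The saddle point and the minima on both sides were optimised at B3LYP-D3(BJ)/def2-SVP, and every other level here is a single point on those geometries. How high is the barrier at the geometry's own level, and what reaction energy goes with it? What do other basis sets give on the same structures, and what does a second functional give?

Energies are given in electronic energy at B3LYP-D3(BJ)/def2-SVP in the gas phase and a barrier is counted from the separated molecules, unless something else is named. The step has a 12.1 kcal/mol barrier at B3LYP-D3(BJ)/def2-SVP in the gas phase, in electronic energy, above the separated molecules. It also carries a 0.5 kcal/mol reaction energy at B3LYP-D3(BJ)/def2-SVP in the gas phase, in electronic energy, between the separate, relaxed molecules of the two sides.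

Now one basis set after another, beginning with B3LYP-D3(BJ)/6-31G(d). Here the calculation gives a 10.9 kcal/mol barrier at B3LYP-D3(BJ)/6-31G(d)//B3LYP-D3(BJ)/def2-SVP in the gas phase, in electronic energy, above the separated molecules. The same single point yields a -1.3 kcal/mol reaction energy at B3LYP-D3(BJ)/6-31G(d)//B3LYP-D3(BJ)/def2-SVP in the gas phase, in electronic energy, between the separate, relaxed molecules of the two sides. Going from B3LYP-D3(BJ)/def2-SVP to B3LYP-D3(BJ)/6-31G(d)//B3LYP-D3(BJ)/def2-SVP, in electronic energy in the gas phase, lowers the barrier, counted from the separated molecules, by 1.2 kcal/mol.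

The next basis set comes with B3LYP-D3(BJ)/def2-TZVP. This single point returns a 16.3 kcal/mol barrier at B3LYP-D3(BJ)/def2-TZVP//B3LYP-D3(BJ)/def2-SVP in the gas phase, in electronic energy, above the separated molecules. Beside it stands a 5.7 kcal/mol reaction energy at B3LYP-D3(BJ)/def2-TZVP//B3LYP-D3(BJ)/def2-SVP in the gas phase, in electronic energy, between the separate, relaxed molecules of the two sides. Going from B3LYP-D3(BJ)/def2-SVP to B3LYP-D3(BJ)/def2-TZVP//B3LYP-D3(BJ)/def2-SVP, in electronic energy in the gas phase, raises the barrier, counted from the separated molecules, by 4.2 kcal/mol.

Then comes another functional on that basis set, ωB97M-V/def2-TZVP. Its single point returns a 14.1 kcal/mol barrier at ωB97M-V/def2-TZVP//B3LYP-D3(BJ)/def2-SVP in the gas phase, in electronic energy, above the separated molecules. Next to that barrier comes a -4.2 kcal/mol reaction energy at ωB97M-V/def2-TZVP//B3LYP-D3(BJ)/def2-SVP in the gas phase, in electronic energy, between the separate, relaxed molecules of the two sides. Going from B3LYP-D3(BJ)/def2-SVP to ωB97M-V/def2-TZVP//B3LYP-D3(BJ)/def2-SVP, in electronic energy in the gas phase, raises the barrier, counted from the separated molecules, by 2.0 kcal/mol.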